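How far along its path does the saddle point of this azide and alkyne step lie, and does it stand with the other steps of its kind?

Let us start at the reactant end of the path, before any bond has started to change, with the reaction as drawn: `N#CC[N:3]=[N+:2]=[N-:4].C[C:7]#[CH:5]>>C[c:7]1[n:4][n:2][n:3](CC#N)[cH:5]1`.

The step drawn here, read from left to right, is a 1,3-dipolar cycloaddition of an azide to an alkyne.

Take the two molecules one at a time, and name each atom as we go. The azide is `N#CC[N:3]=[N+:2]=[N-:4]`. It holds a chain of three nitrogens, with N2 in the middle and N3 and N4 at the two ends. As drawn, N2 is joined to each neighbour by a double bond. N2 carries the formal positive charge, and N4 carries the formal negative charge. N4 bears no substituent. N3 bears a methylene carbon, and that carbon carries a cyano group, which makes the whole substituent a cyanomethyl group.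

The alkyne is `C[C:7]#[CH:5]`, which is propyne. Its triple bond is C5-C7. C5 is the terminal carbon and carries one hydrogen. C7 is the inner carbon and carries a methyl group.

Now look across the arrow to the product, `C[c:7]1[n:4][n:2][n:3](CC#N)[cH:5]1`. It is a five-membered ring, a triazole, made of three nitrogens and two carbons.

Which atoms have met? Two new bonds form in this step, and no bond breaks as drawn. N3-C5 forms, joining the azide end that bears the cyanomethyl group to the alkyne carbon that bears the hydrogen. N4-C7 forms, joining the azide end with no substituent to the alkyne carbon that bears the methyl group.

C5-C7 and N2-N4 both remain in place as bonds of the ring. C5-C7 is drawn as a triple bond at the reactant end, and N2-N4 is drawn as a double bond there.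

The substituents stay where they were. The cyanomethyl group remains on N3, the methyl group remains on C7, and the hydrogen remains on C5. The cyano group is drawn the same way on both sides of the arrow.

How far a bond has come means the share that it has made of its change in Wiberg bond order between the path's two ends; energies are electronic, at B3LYP-D3(BJ)/def2-SVP, in the gas phase, counted from the complex of the two partners.

20.7 kcal/mol is the barrier, -66.7 kcal/mol the reaction energy.

The saddle point has N3-C5 at 2.21 Å (bond order 0.27) and N4-C7 at 2.18 Å (bond order 0.29).

22%: so far, on the mean, the two forming bonds have come at the saddle point; over 145 steps of the class, computed alike, the median is 22%, and the middle eight tenths run from 21% to 24%: this step lies at that median.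

Halved at the median of their reaction energies, -66.6 kcal/mol, these steps show a median of 21% at the saddle points of the more downhill half and of 22% in the other half: within a point of each other: in this class the two halves do not part; this step is of the more downhill half.

Its class beside two others computed alike, in the order of their median reaction energies; each gives that median and the median of how far the bonds have come at the saddle points: this step's own class, 145 steps: -66.6 kcal/mol, 22%; 66 steps of the kind a transfer of two hydrogens from formic acid to a carbonyl group, drawn as one step: -17.7 kcal/mol, 42%; 128 steps of the kind a loss of dihydrogen from a five-membered ring (a 1,4-elimination across the ring): +10.1 kcal/mol, 47%.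

On a next step of this step's class allow for 2 points to either side of the class's median: eight of ten or more of its steps lie within that.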